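`CC[C:5]#[N+:2][CH2-:3].C[C:7]#[C:6]c1ccc(Br)cc1`

Two bonds have to be made here, C5-C6 and C3-C7, and none is drawn as broken in the reaction `CC[C:5]#[N+:2][CH2-:3].C[C:7]#[C:6]c1ccc(Br)cc1>>CC[C:5]1=[N:2][CH2:3][C:7](C)=[C:6]1c1ccc(Br)cc1`. The step drawn here, read from left to right, is a 1,3-dipolar cycloaddition of a nitrile ylide to an alkyne.

The nitrile ylide `CC[C:5]#[N+:2][CH2-:3]` has C5, N2 and C3 joined in a chain. C5 carries the ethyl group and is drawn with a triple bond to N2; N2 bears the formal positive charge; and C3 is a methylene end with the formal negative charge. The alkyne `C[C:7]#[C:6]c1ccc(Br)cc1` has its triple bond between C6 and C7. C7 carries a methyl group, and C6 carries the bromophenyl group, with the bromine para to the alkyne.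

The drawn connections pair the two ends of the chain with the two ends of the triple bond: C3 goes to C7, the carbon with the methyl group, and C5 goes to C6, the carbon with the bromophenyl group. The product is `CC[C:5]1=[N:2][CH2:3][C:7](C)=[C:6]1c1ccc(Br)cc1`. This molecule holds a five-membered ring. Going round that ring, the atoms read C5, N2, C3, C7, C6. C6-C7 is drawn there as a double bond, N2 carries no formal charge and its double bond goes to C5, and C3 is a methylene carbon between N2 and C7.

Two conventions apply from here on. Read every energy as electronic energy at B3LYP-D3(BJ)/def2-SVP in the gas phase unless the sentence names something else, and every barrier as measured from the complex of the two partners. Throughout, by bond order is meant the Wiberg bond order in the IAO basis.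

The atoms to look at are the pairs that have to join, C5 with C6 and C3 with C7. In the calculation, 3% of the way along the stretch of the path in which the bonds change the electronic energy at B3LYP-D3(BJ)/def2-SVP in the gas phase lies 10.2 kcal/mol above the complex of the two partners; C5-C6 measures 2.68 Å (bond order 0.05), C3-C7 measures 2.83 Å (0.07).

Where does the transition state lie? The transition state comes at 27% of the stretch of the path in which the bonds change. Judged by how far the bond changes have come at the transition state, 18% on average (under 40% early, over 60% late), the transition state is early; the per cent of the stretch says where it lies on the way, which is another measure. How high does it stand? The computed climb comes to a barrier of 13.1 kcal/mol above the complex of the two partners, in electronic energy at B3LYP-D3(BJ)/def2-SVP in the gas phase. Beside it stands a barrier of 14.3 kcal/mol above the complex of the two partners, in electronic energy at ωB97M-V/def2-TZVP//B3LYP-D3(BJ)/def2-SVP in the gas phase. Along the path the bonds change in one stage.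

The same pairs, C5 with C6 and C3 with C7, are then the atoms to read once more. On the computed path, 76% of the way along the stretch of the path in which the bonds change the electronic energy at B3LYP-D3(BJ)/def2-SVP in the gas phase lies 30.7 kcal/mol below the complex of the two partners; C5-C6 measures 1.96 Å (bond order 0.74), C3-C7 measures 1.72 Å (0.89). From the point at 76% of that stretch the energy has 52.0 kcal/mol yet to fall to the minimum at the product end of the path. The step has a -82.7 kcal/mol reaction energy between the minima at the two ends of the path, in electronic energy at B3LYP-D3(BJ)/def2-SVP in the gas phase.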